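In `O=[S@@:4]1[CH2:2][C:5](c2ccc(Br)cc2)=[CH:8][CH2:6][O:9]1>>O=[S:4]=[O:9].Brc1ccc([C:5](=[CH2:2])[CH:8]=[CH2:6])cc1`, the bonds that have to be broken are C2-S4 and C6-O9, and every bond to be made is an added bond between atoms already joined. The step drawn here, read from left to right, is a retro-hetero-Diels-Alder loss of sulfur dioxide from a sultine to a diene. The sultine `O=[S@@:4]1[CH2:2][C:5](c2ccc(Br)cc2)=[CH:8][CH2:6][O:9]1` is a six-membered ring of S4, C2, C5, C8, C6 and O9. S4 is a stereocentre as drawn and carries, besides its ring bonds to C2 and O9, an exocyclic oxygen by a double bond. C2 and C6 are methylene carbons: C2 links S4 to C5, and C6 links C8 to O9. C5 and C8 are joined by a double bond; C5 bears a phenyl ring with bromine para to C5, and C8 bears one hydrogen. In the step, C5-C8 drops to a single bond, and C2-C5, C8-C6 and O9-S4 each rise to a double bond. The two new molecules are sulfur dioxide `O=[S:4]=[O:9]`, around S4, and the diene `[CH2:6]=[CH:8][C:5](=[CH2:2])c1ccc(Br)cc1`, in which C2 and C6 are now terminal methylene ends. In this class one molecule passes through the saddle point; its barriers here are measured from the reactant at its lowest located minimum, at B3LYP-D3(BJ)/def2-SVP, gas phase, on that level's own geometries and harmonic frequencies. The transition state computed for this step is the exo one; the endo one lies lower in energy. A barrier with zero-point energy is the electronic barrier plus the change in the energy that vibrations retain at absolute zero. This step's barrier: 20.7 kcal/mol in electronic energy, 19.0 kcal/mol with zero-point energy; the correction is -1.7 kcal/mol. In the 324 steps counted for this class the median correction is -1.7 kcal/mol, four in five from -1.9 kcal/mol to -1.5 kcal/mol; this step's correction lies inside that range. With 1.7 kcal/mol taken off, the electronic barrier met the barrier with zero-point energy within 0.2 kcal/mol in at least four of five counted steps; the same serves for a further step of the class. Here: 19.0 kcal/mol with the median correction, 19.0 kcal/mol by the calculation: 0.0 kcal/mol apart, inside the margin.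

How often such an estimate holds was counted on some computed cases of the class; for further cases it may hold less often.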